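`CC(C)/[CH:2]=[S+:6]/[O-:3].O=C(C(F)(F)F)[CH:7]=[CH2:4]`

The reaction as drawn puts an isopropyl group on C2 and a ketone carbonyl on C7, and that carbonyl carries the trifluoromethyl group on its other side: `CC(C)/[CH:2]=[S+:6]/[O-:3].O=C(C(F)(F)F)[CH:7]=[CH2:4]>>CC(C)[C@@H:2]1[S:6][O:3][CH2:4][C@@H:7]1C(=O)C(F)(F)F`. In `CC(C)/[CH:2]=[S+:6]/[O-:3]` C2 holds one hydrogen and the isopropyl group and is doubly bonded to S6. S6 bears a formal positive charge and is singly bonded to O3, which bears a formal negative charge. The three atoms C2, S6 and O3 thus form a chain whose two ends are a carbon and an oxygen. In `[CH2:4]=[CH:7]C(=O)C(F)(F)F` the double bond runs from C7, the carbon that holds the ketone carbonyl and one hydrogen, to C4, a methylene end with two hydrogens. A chain of three atoms and a double bond of two atoms put five atoms on hand for a ring.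

The product `CC(C)[C@@H:2]1[S:6][O:3][CH2:4][C@@H:7]1C(=O)C(F)(F)F` shows how they join. Its ring of five atoms runs C2, S6, O3, C4, C7 and back to C2. C2 meets C7 and O3 meets C4: C2-C7 forms, O3-C4 forms, and these two new bonds belong to the same step. C2-S6 drops to a single bond, and C7-C4 drops to a single bond. The formal charges on S6 and O3 are gone as drawn, and S6 now stands in the ring between C2 and O3. C4 ends up as a ring methylene between O3 and C7. The product is drawn with a defined configuration at C2 and at C7, each of which keeps its substituent. At the saddle point the reacting atoms form a ring of five atoms, and the transition state is endo, with the ketone carbonyl s-cis to the reacting C7-C4 double bond. How high does the barrier of this step stand?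

No structure was relaxed in a solvent: each number there rests on single points at the gas-phase geometries and is set against the gas phase; energies are electronic, at B3LYP-D3(BJ)/def2-SVP, the barrier counted from the complex of the two partners; 0.5 kcal/mol or less counts as about the same. The calculation gives the step a barrier of 8.0 kcal/mol in the gas phase. The isopropyl group on C2 and the ketone carbonyl on C7 stand unchanged in the product as drawn. With the conductor-like model, acetonitrile lowers the barrier by 0.3 kcal/mol; toluene lowers it by 0.1 kcal/mol: both count as about the same as in the gas phase. With SMD, acetonitrile lowers the barrier by 0.5 kcal/mol; toluene lowers it by 0.2 kcal/mol: both count as about the same as in the gas phase. Which of the two continuum models is used, the conductor-like one or SMD, moves the barrier by no more than 0.5 kcal/mol for either solvent. The charges are IAO charges. The labelled atoms are C2, S6 and O3 of the chain and C4 and C7 of the double bond as drawn: at them C2-C7 and O3-C4 form, C2-S6 and C7-C4 drop to single bonds, and S6-O3 is drawn as a single bond on both sides. At the transition state the labelled atoms bear 0.43 e less charge, signs aside, than at the reactant end of the path. Take 100 steps computed alike whose labelled atoms bear over 0.10 e less charge, signs aside, at the transition state: acetonitrile in the conductor-like model lowers the barrier in 31 of them, leaves it about the same in 35 and raises it in 34; this step is among the 35 with about the same barrier; in SMD acetonitrile leaves this step's barrier about the same.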